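Which bonds have to be made and broken, atom label by atom label, in `C[C:9](O)=[O:5].C=[CH:2]C>>C=[C:2](C)[C:9](C)(O)[OH:5]`? A class means here the same pattern of bonds that form, break or change their order, between the same elements; its members are steps of two public data sets, computed anew.

Two bonds have to be made, C9-C2 and O5-H2, and one has to be broken, C2-H2. C9-O5 drops to a single bond in the same step.

What stands at the reacting atoms as drawn? The molecule that carries C9 is acetic acid. C9 is its carboxyl carbon: it bears a methyl group, a hydroxyl group and O5, the carbonyl oxygen, joined to it by a double bond. The molecule that carries C2 is propene. C2 is the middle carbon of its chain: it bears a methyl group, H2 and a double bond to the methylene end.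

Where do the two atoms of the broken bond end up? H2 leaves C2 and is taken up by O5, and C2 is taken up by C9. The pair C2 and H2 adds across the C9-O5 double bond, with C2 on the carbon and H2 on the oxygen. The double bond of propene stays in place as drawn, and the methyl group and the hydroxyl group stay on C9.

How are the reacting atoms arranged at the saddle point? They form a ring of four atoms: C2, H2, O5 and C9, in that sequence around the ring.

What is new in the product? The new C9-C2 bond joins the two carbon skeletons, and the new O5-H2 bond makes O5 a hydroxyl oxygen. C9 now bears two hydroxyl groups, a methyl group and C2. The product is a geminal diol.

Both barriers are electronic energies in the gas phase, counted from the separated molecules, on geometries from B3LYP-D3(BJ)/def2-SVP. -5.3 kcal/mol: by so much this step's barrier moves from B3LYP/def2-SVP, 79.2 kcal/mol, to B3LYP-D3(BJ)/def2-SVP, 73.9 kcal/mol. Its class, 89 steps computed alike, has a median of -4.8 kcal/mol for that change, with eight of ten from -6.6 kcal/mol to -3.8 kcal/mol: this step lies inside that span. A next step of this class computed alike: its barrier at B3LYP/def2-SVP plus the class's median, give or take 1.8 kcal/mol, is what to expect at B3LYP-D3(BJ)/def2-SVP: it held in eight of ten or more of these steps. For this step the sum is 74.4 kcal/mol and the barrier at B3LYP-D3(BJ)/def2-SVP 73.9 kcal/mol: 0.5 kcal/mol apart, within the allowance; taken as it is, the barrier at B3LYP/def2-SVP misses that at B3LYP-D3(BJ)/def2-SVP by 5.3 kcal/mol; this step is itself among the 89 steps counted.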